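Two bonds carry the change of skeleton in `CC(=O)O[c:11]1[cH:3]cc[c:2]([O:10][CH2:4][CH:7]=[CH2:6])[cH:8]1`: C8-C6 forms and O10-C4 breaks. O10 links the ring carbon C2 to the allyl chain, which runs from C4 through C7 to the terminal carbon C6. C8 is the ring carbon that stands between C2 and C11, and C11 bears the acetoxy group. As C6 bonds to C8 and C4 leaves O10, the double bonds are redrawn. C2-O10 rises to a double bond and C4-C7 rises to a double bond, while C7-C6 drops to a single bond. In the product `CC(=O)O[C:11]1=[CH:3]C=C[C:2](=[O:10])[C@H:8]1[CH2:6][CH:7]=[CH2:4]` the carbon C8 has four single bonds, one of them to hydrogen, and C2 is a ketone carbon. The allyl chain is now attached through C6, with its double bond at the C4 end.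

At the saddle point the atoms C8, C2, O10, C4, C7 and C6 form a ring of six, in the boat shape. C11 and C3 lie outside that ring, yet the bonds C11-C8 and C3-C11 also change their order.

The saddle point and the minima on both sides were optimised at B3LYP-D3(BJ)/def2-SVP; the other levels are single points on those structures. How high is the barrier, and by how much does the number differ from one level to another? As to convention, what follows is electronic energy at B3LYP-D3(BJ)/def2-SVP in the gas phase wherever nothing else is named, with each barrier counted from the reactant at its lowest located minimum.

The shifts come before the barriers. With the same basis set, going from B3LYP-D3(BJ)/def2-SVP to B3LYP/def2-SVP//B3LYP-D3(BJ)/def2-SVP, in electronic energy in the gas phase, raises the barrier, counted from the reactant at its lowest located minimum, by 3.7 kcal/mol. For the next level, going from B3LYP-D3(BJ)/def2-SVP to PBE0-D3(BJ)/def2-SVP//B3LYP-D3(BJ)/def2-SVP, in electronic energy in the gas phase, raises the barrier, counted from the reactant at its lowest located minimum, by 3.8 kcal/mol. With its second basis set, going from B3LYP-D3(BJ)/def2-SVP to PBE0-D3(BJ)/def2-TZVP//B3LYP-D3(BJ)/def2-SVP, in electronic energy in the gas phase, raises the barrier, counted from the reactant at its lowest located minimum, by 2.2 kcal/mol. For the third family, going from B3LYP-D3(BJ)/def2-SVP to ωB97X-D/def2-SVP//B3LYP-D3(BJ)/def2-SVP, in electronic energy in the gas phase, raises the barrier, counted from the reactant at its lowest located minimum, by 8.3 kcal/mol. Finally, going from B3LYP-D3(BJ)/def2-SVP to ωB97X-D/6-311+G(d,p)//B3LYP-D3(BJ)/def2-SVP, in electronic energy in the gas phase, raises the barrier, counted from the reactant at its lowest located minimum, by 5.0 kcal/mol.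

For the barriers themselves, the barrier in electronic energy above the reactant at its lowest located minimum in the gas phase, always with the saddle point and the minima on both sides as optimised at B3LYP-D3(BJ)/def2-SVP, comes to 36.7 kcal/mol at B3LYP-D3(BJ)/def2-SVP, 40.4 kcal/mol at B3LYP/def2-SVP, 40.5 kcal/mol at PBE0-D3(BJ)/def2-SVP, 38.9 kcal/mol at PBE0-D3(BJ)/def2-TZVP, 41.7 kcal/mol at ωB97X-D/6-311+G(d,p) and 45.0 kcal/mol at ωB97X-D/def2-SVP.

What does the step cost or return between its two minima? The geometry's own level yields an 8.3 kcal/mol reaction energy in electronic energy between the separate, relaxed molecules of the two sides at B3LYP-D3(BJ)/def2-SVP in the gas phase. The single point on these minima comes to a 10.3 kcal/mol reaction energy in electronic energy between the separate, relaxed molecules of the two sides at B3LYP/def2-SVP//B3LYP-D3(BJ)/def2-SVP in the gas phase. Next stands a 7.8 kcal/mol reaction energy in electronic energy between the separate, relaxed molecules of the two sides at PBE0-D3(BJ)/def2-SVP//B3LYP-D3(BJ)/def2-SVP in the gas phase. Then comes a 7.9 kcal/mol reaction energy in electronic energy between the separate, relaxed molecules of the two sides at PBE0-D3(BJ)/def2-TZVP//B3LYP-D3(BJ)/def2-SVP in the gas phase. The fifth value is a 7.0 kcal/mol reaction energy in electronic energy between the separate, relaxed molecules of the two sides at ωB97X-D/def2-SVP//B3LYP-D3(BJ)/def2-SVP in the gas phase. The series closes with a 5.0 kcal/mol reaction energy in electronic energy between the separate, relaxed molecules of the two sides at ωB97X-D/6-311+G(d,p)//B3LYP-D3(BJ)/def2-SVP in the gas phase.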